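Which bonds does the step `CC(C)C[C:8](C)(C)[c:4]1[n:1][o:9][c:6](=O)[o:2]1>>CC(C)C[C:8](C)(C)[N:1]=[C:4]=[O:2].O=[C:6]=[O:9]` make and break, and what does its reaction energy come to?

The step drawn here, read from left to right, is a loss of carbon dioxide from a dioxazolone to an isocyanate (the Lossen type).

C8-N1 has to be made, and C8-C4, N1-O9 and C6-O2 have to be broken. The reactant `CC(C)C[C:8](C)(C)[c:4]1[n:1][o:9][c:6](=O)[o:2]1` is one molecule with a five-membered ring, and the products `CC(C)C[C:8](C)(C)[N:1]=[C:4]=[O:2]` and `O=[C:6]=[O:9]` are two molecules with no ring. The ring atoms of the reactant run C4, N1, O9, C6, O2 and back to C4, and C6 also carries a carbonyl oxygen. C8 stands outside the ring as a quaternary carbon: besides C4 it bears two methyl groups and an isobutyl group. The breaks at N1-O9 and C6-O2 cut the ring into two pieces, one holding C4, N1 and O2, the other C6 and O9. The first piece becomes the isocyanate group of `CC(C)C[C:8](C)(C)[N:1]=[C:4]=[O:2]`, an open chain in which C8 is bonded to N1 and C4 carries no carbon substituent. In that chain C4-O2 rises to a double bond. The second piece becomes the carbon dioxide, where O9-C6 rises to a double bond beside the carbonyl group that C6 already had.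

Both reaction energies are taken between the separate, relaxed molecules of the two sides, the reactant side's energy being taken off the product side's; the class is one in which one molecule becomes two; a single level serves throughout, B3LYP-D3(BJ)/def2-SVP in the gas phase, for geometries and harmonic frequencies too; free energies are for ideal gases at 298.15 K, each species at 1 atm. For this step the calculation gives a reaction energy of -40.3 kcal/mol in electronic energy and of -54.9 kcal/mol in free energy: its correction is -14.6 kcal/mol. The entropy term alone comes to -13.1 kcal/mol: two molecules move and turn freely where one did, and what was vibration is now free motion; the remaining -1.5 kcal/mol of the correction comes from zero-point energy and thermal enthalpy. Over all 8,144 computed steps in which one molecule becomes two, whatever their class, none larger than 24 non-hydrogen atoms, the median correction is -15.1 kcal/mol, four in five from -17.1 kcal/mol to -13.3 kcal/mol; so a step of no known class is estimated by its electronic reaction energy less 15.1 kcal/mol, with 2.0 kcal/mol as the margin. The margin is too narrow for some kinds of splitting, though, which take off about 18 kcal/mol. In this one class 256 steps are counted: median correction -14.1 kcal/mol, four fifths of them between -14.6 kcal/mol and -13.7 kcal/mol; this step lies at the lower end of that range. The reaction energy in free energy of a further step of this class is estimated by its electronic reaction energy less 14.1 kcal/mol, the margin being 0.5 kcal/mol (how far that range reaches from its median); neither margin says how accurate a reaction energy is at this level: each measures the spread of the correction. This step by the coarser rule: -55.4 kcal/mol, against -54.9 kcal/mol from the calculation, a gap of 0.5 kcal/mol, inside that rule's margin of 2.0 kcal/mol. The class's rule on this step: -40.3 kcal/mol less 14.1 kcal/mol gives -54.4 kcal/mol, 0.5 kcal/mol from the computed -54.9 kcal/mol, inside the class's margin of 0.5 kcal/mol; here the two rules come equally near.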